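`C[C:3]1=[CH:9][C@H:6](C)[C:8](=[O:4])[CH2:2]1`

The forecaster thought of the carbonyl carbon C8 as a bridge between two ring carbons. The step in question, with those atoms labelled, is `C[C:3]1=[CH:9][C@H:6](C)[C:8](=[O:4])[CH2:2]1>>C[C:3](/[CH:9]=[CH:6]\C)=[CH2:2].[C-:8]#[O+:4]`. The step drawn here, read from left to right, is a cheletropic loss of carbon monoxide from a cyclic ketone to a diene.

What can be read off the drawing before anything is computed? The ring of `C[C:3]1=[CH:9][C@H:6](C)[C:8](=[O:4])[CH2:2]1` has five atoms. C8 carries the oxygen O4 and is bonded to C2 and C6. C3 and C9 share the ring double bond, and methyl groups stand on C3 and C6. On the way to the diene, C6-C8 and C2-C8 break, C6-C9 rises to a double bond, C3-C2 rises to a double bond, C8-O4 rises to a triple bond, and C9-C3 drops to a single bond. The drawing stops there. It leaves three things open: what the climb costs, how long the two breaking bonds are at the top of it, and where along the way that top lies.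

The forecaster pictured both bonds to C8 breaking in a single event. It reasoned that two new pi bonds and the strong bond in carbon monoxide would offset the two lost carbon-carbon bonds. The forecaster argued that entropy would favour the step as well. The free-energy barrier was thought to lie well below the plain cost of breaking bonds. The forecaster reasoned that the methyl groups on C3 and C6 would stabilise developing radical or cationic character. It expected them to bring the barrier down a little from that of the parent system.

The two bonds to C8 should not stretch evenly, in the forecaster's view. It judged the bond to the methyl-bearing C6 to be the weaker one, and it reasoned that this bond should be the longer. C2-C8 would then be the shorter of the pair. Both bonds should be well stretched yet still far from separation, so the transition state should sit roughly midway.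

Each of these claims needs a number, and the numbers need a convention: the level is B3LYP-D3(BJ)/def2-SVP in the gas phase and the energies are given in free energy (low modes after Grimme, 1 M), unless something else is named; a barrier is counted from the reactant at its lowest located minimum. What separates the two ends of the step? They differ by a 19.3 kcal/mol reaction energy in free energy (low modes after Grimme, 1 M) between the separate, relaxed molecules of the two sides at B3LYP-D3(BJ)/def2-SVP in the gas phase. And how high is the climb? The calculation gives a barrier in free energy (low modes after Grimme, 1 M) above the reactant at its lowest located minimum at B3LYP-D3(BJ)/def2-SVP in the gas phase that comes to 54.3 kcal/mol. The blind forecast of 44.0 kcal/mol for the barrier in free energy (low modes after Grimme, 1 M) above the reactant at its lowest located minimum at B3LYP-D3(BJ)/def2-SVP in the gas phase lies 10.3 kcal/mol under the calculated value.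

Next come the lengths, and the bond to the methyl-bearing carbon is the one to ask about now. The optimised structures have C6-C8 measuring 1.54 Å at the reactant end of the path, then C6-C8 measuring 2.11 Å at the transition state. The forecast of 2.25 Å for C6-C8 is 0.14 Å longer than the calculated value and counts as a hit.

What of the bond to the ring methylene carbon? Computed geometry has C2-C8 measuring 1.53 Å at the reactant end of the path, then C2-C8 measuring 2.19 Å at the transition state. For this bond, the forecast of 2.05 Å for C2-C8 is 0.14 Å shorter than the calculated value and counts as a hit. Set side by side, C2-C8 at the transition state, 2.19 Å, is longer than C6-C8, 2.11 Å. The forecast that C6-C8 would be the longer of the pair does not hold.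

A length is one measure of a bond and its order is another, which needs a definition: the charges are IAO charges and the bond orders are of Wiberg's kind, in the IAO basis. How much of each breaking bond remains at the top? The bond order of C6-C8 at the transition state, 0.39, and that of C2-C8, 0.37, are about the same. The carbon framework that stays has a C6-C9 bond order of 1.39 at the transition state, a C3-C2 bond order of 1.41 and a C9-C3 bond order of 1.40. The departing unit shows a C8-O4 bond order of 2.25. What happens to the charge on the carbon that leaves? C8 carries 0.39 e on C8 at the reactant end of the path, then 0.19 e on C8 at the transition state.

Does anything interrupt the way up and down? The path runs in one stage. One question remains, and it concerns the position of the top. C6-C8 stands at 59% of its change in bond order at the transition state, and C2-C8 stands at 62% of its change in bond order. The two breaking bonds have made 60% of their change in bond order on average. The blind forecast that the transition state would be central does not hold: this is a late transition state.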